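`CC1(C)[C@]2(O)CC[C@@](C)(O)[C@H](CO)[C@@]2(C)CC[C:6]1=[O:5].[IrH+:1]<-1<-2<-3<-4<-5(<-[c]6(C)[c]4([c]1(C)[c]3(C)[c-]26C)C)[O:4]CC[NH:7]5C`

A: The organic partner is a ketone built on two fused carbon rings, with hydroxyl groups and a hydroxymethyl group on them. Its carbonyl carbon C6 is bonded to O5 and to a carbon carrying a pair of methyl groups. It is bound to nothing in the drawing and stands as a separate molecule beside the iridium hydride complex: `CC1(C)[C@]2(O)CC[C@@](C)(O)[C@H](CO)[C@@]2(C)CC[C:6]1=[O:5].[IrH+:1]<-1<-2<-3<-4<-5(<-[c]6(C)[c]4([c]1(C)[c]3(C)[c-]26C)C)[O:4]CC[NH:7]5C>>CC1(C)[C@]2(O)CC[C@@](C)(O)[C@H](CO)[C@@]2(C)CC[C@@H:6]1[OH:5].[Ir+:1]<-1<-2<-3<-45([O:4]CC[N:7]5C)<-[c]5(C)[c-]4([c]3(C)[c]1([c]25C)C)C`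

B: What happens here is the reduction of a carbonyl group by an iridium hydride and the amine bound beside it.

A: What sits on the metal?

B: The ligands of Ir1 at the start include pentamethylcyclopentadienyl and an amino alkoxide. O4 and N7 form a ring with Ir1 through a chain of two carbons, N7 also carries a methyl group and H7, and H1 is bonded to Ir1. The whole is neutral, as the charges drawn on the metal and on its ring cancel. The two molecules make up a single complex at the start and at the end.

A: Which bonds change?

B: By the drawing, C6-H1 and O5-H7 form while Ir1-H1 and N7-H7 break.

A: And the method?

B: The source of the energies and structures is a neural network potential, OrbMol v2.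

A: Then start with the forecast.

B: The forecaster was given the drawing, the kind of step, the method and a note on the starting form, but no number. The forecaster took the transfer for concerted and outer-sphere, with the ketone staying off the metal while H1 went to C6 as a hydride and H7 went from N7 to O5. It judged that the electron-rich ring and the anionic O4 made the hydride a strong donor, which pointed to a low barrier. It saw the ketone as the difficult partner, as C6 lay beside the carbon with its pair of methyl groups and carried only alkyl donors, though a hydrogen bond from N7-H7 to O5 was thought to polarize the carbonyl. It took the overall step as mildly uphill, as donation from the amido N7 into iridium, helped by O4, offset much of the cost of an electron-poor metal. From that slightly uphill step it pictured a saddle somewhat late in hydride transfer.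

A: Now the calculation. What does the hydride do?

B: Ir1-H1 is 1.60 Å in the reactant form and 1.92 Å in the transition structure. For Ir1-H1 at the transition state the forecast came to 1.74 Å, 0.18 Å too short. C6-H1 runs from 1.22 Å at the saddle point to 1.10 Å in the product form. The guess of 1.50 Å for C6-H1 at the saddle turned out 0.28 Å too long. The angle Ir1-H1-C6 measures 152° at the saddle.

A: And the proton?

B: In the reactant form N7-H7 is 1.02 Å, at the transition state 1.17 Å. O5-H7 is 0.98 Å in the product form. No length is given for O5-H7 in the transition state, where the method is less sure. At the transition state the hydride lies nearer to carbon than to the metal but still bridges both, and the proton is on the move.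

A: And the heavy atoms?

B: O5-C6 is 1.22 Å in the reactant form, 1.33 Å in the transition state and 1.42 Å in the product form. Ir1-N7 moves from 2.16 Å through 2.09 Å in the transition structure to 1.96 Å. In the reactant form Ir1-O4 is 2.06 Å, at the saddle point 2.02 Å, in the product form 1.96 Å.

A: The energies?

B: OrbMol v2 approximates ωB97M-V/def2-TZVPD, and a small network taught at that level on similar steps corrected its electronic energies. Electronic energies contain no zero-point energy, while a hydrogen moves in this step. Numbers mean gas-phase electronic energy, counted from the starting form. The step climbs a 25.1 kcal/mol barrier. The barrier starts from one conformer and arrangement of the partners, and a lower one is not ruled out. On the barrier the forecaster said 12.0 kcal/mol, which is 13.1 kcal/mol too low. The step ends 10.2 kcal/mol above its start. For the end minus the start the forecast was 4.0 kcal/mol, 6.2 kcal/mol too low.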